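At the reactant end of the path, before any bond has started to change, two molecules are present: the amine borane `[BH3-][NH3+]` and the aldehyde `O=Cc1cc(F)cc(F)c1`. With labels on the atoms that react, the whole step is `[BH3-:3][NH3+:8].Fc1cc(F)cc([CH:5]=[O:9])c1>>[BH2:3][NH2:8].Fc1cc(F)cc([CH2:5][OH:9])c1`. As drawn, from left to right, this step is a transfer of two hydrogens from an amine borane to a carbonyl group. In the amine borane, B3 and N8 are joined by a single bond, with a formal negative charge on B3 and a formal positive charge on N8. B3 carries three hydrogens, and H3 is the one of them that moves. N8 also carries three hydrogens, and H8 is the one of them that moves. No carbon group stands on B3 or on N8: hydrogen is the sole substituent at both atoms. In the aldehyde, C5 and O9 share a double bond. C5 carries one hydrogen and a benzene ring, a six-membered ring, while O9 carries no further atom. Two fluorine atoms stand on that ring, both meta to the ring carbon joined to C5, and both ortho positions carry hydrogen. The fluorine atoms are therefore attached to the ring and to neither C5 nor O9. Two bonds break and two form. On the nitrogen side, H8-N8 breaks and H8-O9 forms, which takes H8 from N8 to O9. On the boron side, B3-H3 breaks and H3-C5 forms, which takes H3 from B3 to C5. Each atom of the carbonyl group thus receives one hydrogen from the amine borane: carbon receives the one from boron, oxygen the one from nitrogen. C5-O9 drops to a single bond. The products are `[BH2:3][NH2:8]` and `[OH:9][CH2:5]c1cc(F)cc(F)c1`. In the first of these, B3 and N8 are still joined and each carries two hydrogens, and the drawn structure has no formal charges. In the second, C5 carries two hydrogens, the ring and O9, and O9 carries the former H8, which makes it the hydroxyl oxygen of an alcohol. The ring and its two fluorine atoms are drawn alike on both sides of the reaction. A bond's progress is the share made of its change in Wiberg bond order from end to end of the path; the energies, electronic, in the gas phase, at B3LYP-D3(BJ)/def2-SVP, count from the complex of the two partners. This step's barrier is 12.4 kcal/mol and its reaction energy -13.5 kcal/mol. The saddle point has H8-O9 at 1.35 Å (bond order 0.30), H3-C5 at 1.41 Å (bond order 0.41), H8-N8 at 1.16 Å (bond order 0.59) and B3-H3 at 1.37 Å (bond order 0.51). At the saddle point the four forming and breaking bonds have come 38% of their way on the mean; its class, 97 steps computed alike, has a median of 38%, with eight of ten from 35% to 41%: this step lies inside that span. Cut in two at their median reaction energy, -15.3 kcal/mol, these steps part so: the more downhill half has its saddle points at a median of 38%, the other half at 39%: in this class the two halves do not part clearly; this step is of the less downhill half. From class to class: of the 87 classes computed alike, the third whose median reaction energies are the most downhill (-107.9 kcal/mol to -31.5 kcal/mol) has its classes' saddle points at a median of 27%, the middle third 39%, the third at the uphill end (-9.5 kcal/mol to +39.7 kcal/mol) 51%; this step's class, at -15.3 kcal/mol, is of the middle third; for related steps textbooks know this direction, the more downhill the earlier the saddle point, as the Hammond postulate.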